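`COC(=O)C[C:7](CC(=O)OC)=[CH:1][CH2:5][N:2]=[N+:9]=[N-:6]`

Note to self, groups first. C7 carries two identical arms, each a methylene bearing a methyl ester, and it has no hydrogen. C7 is double-bonded to C1, which holds one hydrogen and links on to C5, a methylene. The azide sits on C5 through N2, and the nitrogens run N2, N9, N6, with the formal plus on N9 and the formal minus on N6. Counting along the chain gives C7, C1, C5, N2, N9, N6: six atoms in a row, and the atoms that get joined sit at its two ends.

The step as drawn: `COC(=O)C[C:7](CC(=O)OC)=[CH:1][CH2:5][N:2]=[N+:9]=[N-:6]>>COC(=O)C[C:7](CC(=O)OC)([CH:1]=[CH2:5])[N:6]=[N+:9]=[N-:2]`.

As drawn, from left to right, this step is a [3,3]-sigmatropic shift of an allylic azide (Winstein rearrangement).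

Reading the right-hand side: N6 sits on C7, N2 is the terminal nitrogen with the formal minus, and C1 with C5 makes up a vinyl group. On the left the azide hangs on a methylene; on the right it hangs on the carbon that bears the ester arms. The two arms are identical, so C7 is no stereocentre. The ester groups stay as drawn on both sides, and C1 and C5 keep their hydrogens. N6-C7 forms and N2-C5 breaks. C1-C7 drops to a single bond and C5-C1 rises to a double bond. N2-N9 and N9-N6 are drawn double on both sides.

Ground rules for the numbers below: read every energy as electronic energy at B3LYP-D3(BJ)/def2-SVP in the gas phase unless the sentence names something else, and every barrier as measured from the minimum at the reactant end of the path. Also, bond orders are Wiberg bond orders in the IAO basis.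

The drawing leaves heights and positions open. Where does the transition state lie? The transition state lies at 49% of the stretch of the path in which the bonds change. At that saddle point, compare N6-C7 with N2-C5: 49% of the way along the stretch of the path in which the bonds change the electronic energy at B3LYP-D3(BJ)/def2-SVP in the gas phase lies 23.3 kcal/mol above the minimum at the reactant end of the path; N6-C7 measures 2.15 Å (bond order 0.32), N2-C5 measures 2.13 Å (0.35).

How high is the climb to it? The calculation finds a barrier in electronic energy above the minimum at the reactant end of the path at B3LYP-D3(BJ)/def2-SVP in the gas phase that comes to 23.3 kcal/mol. Beside it stands a barrier in electronic energy above the minimum at the reactant end of the path at ωB97M-V/def2-TZVP//B3LYP-D3(BJ)/def2-SVP in the gas phase that comes to 26.4 kcal/mol.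

And by bond order, how far along is the saddle point? The two forming and breaking bonds have made 49% of their change in bond order at the transition state, on average: by that measure (under 40% early, over 60% late) it is central; where it lies on the way, in per cent of the stretch, is another measure. Along the path the bonds change in one stage.

On the other side of the saddle point, compare N6-C7 with N2-C5 again: 97% of the way along the stretch of the path in which the bonds change the electronic energy at B3LYP-D3(BJ)/def2-SVP in the gas phase lies 9.5 kcal/mol above the minimum at the reactant end of the path; N6-C7 measures 1.58 Å (bond order 0.82), N2-C5 measures 2.70 Å (0.04).

The path goes on beyond the point at 97% of that stretch: the energy there is still 7.1 kcal/mol above the minimum at the product end of the path. The step has a reaction energy of 2.4 kcal/mol in electronic energy between the minima at the two ends of the path at B3LYP-D3(BJ)/def2-SVP in the gas phase.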